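Start with what sits where in `C1CC1[N+:1](=[CH2:4])[O-:5].C1C[CH:6]=[CH:9]O1>>C1C[C@H:6]2[O:5][N:1](C3CC3)[CH2:4][C@H:9]2O1`. On the left, N1 carries the cyclopropyl group, the methylene end C4 and O5; N1 bears the formal plus charge and O5 the formal minus charge. The other molecule is a five-membered ring with one oxygen. Its double bond joins C6 and C9. Which neighbours do those two atoms have? C9 is bonded to the ring oxygen, and C6 is bonded to a ring methylene group. What must change? Two bonds form, C4-C9 and O5-C6, and a new ring of five atoms closes, fused onto the old one at C6 and C9. C9-C6 drops to a single bond, and C4-N1 drops to a single bond too. The step drawn here, read from left to right, is a 1,3-dipolar cycloaddition of a nitrone to an alkene.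

Now take a blind forecast, made from the drawings alone. The forecaster thought that both partners were rich in electrons. It reasoned that this mismatch would push the barrier up. The forecaster expected the step to release energy, because two pi bonds should become two sigma bonds, one of them a strong carbon-carbon bond. The forecaster argued that the new fused ring and the weak nitrogen-oxygen single bond would take back part of that gain.

What do you get from the calculation? Unless something else is named, an energy here is an electronic energy at ωB97M-V/def2-TZVP on geometries from B3LYP-D3(BJ)/def2-SVP in the gas phase and a barrier is counted from the separated molecules. The exo path has a barrier that comes to 15.2 kcal/mol in electronic energy above the separated molecules at ωB97M-V/def2-TZVP//B3LYP-D3(BJ)/def2-SVP in the gas phase. As to the height of the climb, the blind forecast of 14.5 kcal/mol for the barrier in electronic energy above the separated molecules at ωB97M-V/def2-TZVP//B3LYP-D3(BJ)/def2-SVP in the gas phase turned out 0.7 kcal/mol too low, which counts as a hit.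

From where did you just count? From the separated molecules. The partners also form a complex, a minimum of its own, and from there the same saddle point has a barrier that comes to 20.8 kcal/mol in electronic energy above the complex of the two partners at ωB97M-V/def2-TZVP//B3LYP-D3(BJ)/def2-SVP in the gas phase. How far apart do the two zeros lie at the geometry's own level? Counted from the complex of the two partners the barrier in electronic energy at B3LYP-D3(BJ)/def2-SVP in the gas phase is 8.5 kcal/mol higher than counted from the separated molecules. The depth of the complex is no sharp number here: in a double-zeta basis close partners borrow each other's basis functions, and that lowers both the complex and the transition state by a few kcal/mol against the separated molecules.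

Now keep the geometries and change the level of theory. What do the other levels give? The barrier in electronic energy above the separated molecules in the gas phase, always with the saddle point and the minima on both sides as optimised at B3LYP-D3(BJ)/def2-SVP, comes to 9.8 kcal/mol at B3LYP-D3(BJ)/def2-SVP, 9.6 kcal/mol at B3LYP-D3(BJ)/6-31G(d), 8.6 kcal/mol at PBE0-D3(BJ)/def2-SVP, 12.3 kcal/mol at ωB97X-D/def2-SVP and 15.2 kcal/mol at ωB97M-V/def2-TZVP. Take them one at a time against the starting level. For the first comparison, in electronic energy in the gas phase, the change from B3LYP-D3(BJ)/def2-SVP to B3LYP-D3(BJ)/6-31G(d)//B3LYP-D3(BJ)/def2-SVP moves the barrier, counted from the separated molecules, by 0.2 kcal/mol: the two values count as about the same. For the second, in electronic energy in the gas phase, the change from B3LYP-D3(BJ)/def2-SVP to PBE0-D3(BJ)/def2-SVP//B3LYP-D3(BJ)/def2-SVP lowers the barrier, counted from the separated molecules, by 1.2 kcal/mol. And for the third, in electronic energy in the gas phase, the change from B3LYP-D3(BJ)/def2-SVP to ωB97X-D/def2-SVP//B3LYP-D3(BJ)/def2-SVP raises the barrier, counted from the separated molecules, by 2.5 kcal/mol.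

Where does the step lead? The step has a reaction energy that comes to -37.0 kcal/mol in electronic energy between the separate, relaxed molecules of the two sides at ωB97M-V/def2-TZVP//B3LYP-D3(BJ)/def2-SVP in the gas phase. The blind forecast of -26.0 kcal/mol for the reaction energy in electronic energy between the separate, relaxed molecules of the two sides at ωB97M-V/def2-TZVP//B3LYP-D3(BJ)/def2-SVP in the gas phase turned out 11.0 kcal/mol too high. The path has a reaction energy that comes to -27.1 kcal/mol in electronic energy between the minima at the two ends of the path at ωB97M-V/def2-TZVP//B3LYP-D3(BJ)/def2-SVP in the gas phase. The same path has a reaction energy that comes to -20.4 kcal/mol in electronic energy between the minima at the two ends of the path at B3LYP-D3(BJ)/def2-SVP in the gas phase.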